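The first thought on seeing this drawing would be of a very reactive ylide meeting an alkene that is only weakly activated. The drawing is `C/[N+:7]([CH2-:4])=[CH:1]/C.N#CC[CH:2]=[CH2:5]>>C[N:7]1[CH2:4][CH2:5][C@@H:2](CC#N)[C@H:1]1C`. As drawn, from left to right, this step is a 1,3-dipolar cycloaddition of an azomethine ylide to an alkene. Partner A is `[CH2-:4]/[N+:7](C)=[CH:1]\C`, which bears C1, C4 and N7, and partner B is `[CH2:5]=[CH:2]CC#N`, which bears C2 and C5. Two bonds form, C1-C2 and C4-C5, and a five-membered ring closes through N7. In the product C1 bears a methyl group and C2 bears a cyanomethyl group, while C4 and C5 are unsubstituted methylene carbons.

The forecaster reasoned that one methylene insulated the cyano group from the alkene. It thought that the group should help mainly through inductive polarization and a slightly lowered empty orbital. The forecaster argued that the filled orbital of the ylide should donate into the alkene. It concluded that the barrier should be low, lower than for an unactivated alkene and higher than for a strongly activated one. The forecaster expected the two new bonds to differ in length. It reasoned that C4 should chiefly carry the negative charge. It reasoned that C4 and C5, the two unsubstituted ends, should approach each other most closely. The forecaster expected the contact between C1 and C2 to stay longer, because the methyl and cyanomethyl groups should make that approach less favorable. The forecaster judged the closure strongly exothermic, with two sigma bonds gained from a pi bond and a dipole. It concluded that such a closure and a low barrier should give an early transition state with long forming bonds.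

Here the level is ωB97M-V/def2-TZVP//B3LYP-D3(BJ)/def2-SVP in the gas phase, energies are told in electronic energy with zero-point energy and a barrier is measured from the separated molecules, save where something else is named. The optimised saddle point has a single imaginary frequency of 297i cm-1. The path runs in one stage. The height of that saddle point can be counted from two places. The first count starts at the complex and gives a 5.6 kcal/mol barrier above the complex of the two partners, in electronic energy with zero-point energy at ωB97M-V/def2-TZVP//B3LYP-D3(BJ)/def2-SVP in the gas phase. Another functional gives a 2.3 kcal/mol barrier above the separated molecules, in electronic energy with zero-point energy at ωB97X-D/def2-TZVP//B3LYP-D3(BJ)/def2-SVP in the gas phase. The reference count gives a 1.3 kcal/mol barrier above the separated molecules, in electronic energy with zero-point energy at ωB97M-V/def2-TZVP//B3LYP-D3(BJ)/def2-SVP in the gas phase. The blind forecast of 10.0 kcal/mol for the barrier in electronic energy with zero-point energy above the separated molecules at ωB97M-V/def2-TZVP//B3LYP-D3(BJ)/def2-SVP in the gas phase lies 8.7 kcal/mol over the calculated value. For the step as a whole, the calculation arrives at a -66.4 kcal/mol reaction energy between the separate, relaxed molecules of the two sides, in electronic energy with zero-point energy at ωB97M-V/def2-TZVP//B3LYP-D3(BJ)/def2-SVP in the gas phase.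

Next comes the geometry of the new ring. The structure shows a C1-C2 distance of 2.48 Å at the transition state. The forecast of 2.38 Å for C1-C2 is 0.10 Å shorter than the calculated value and counts as a hit. The other new bond, on the methylene side, has a C4-C5 distance of 2.46 Å. The forecast of 2.22 Å for C4-C5 is 0.24 Å shorter than the calculated value. Side by side, C1-C2 at the transition state, 2.48 Å, and C4-C5, 2.46 Å, are about the same. The finished ring has a C1-C2 distance of 1.56 Å at the product end of the path and a C4-C5 distance of 1.56 Å.

Bond orders are Wiberg bond orders in the IAO basis and charges are IAO charges, at B3LYP-D3(BJ)/def2-SVP. Charge moves between the partners as well: partner A has given up 0.18 e of charge at the transition state, and partner B has taken up 0.18 e of charge at the transition state. Within the partners, the structure keeps C1-N7 with a bond order of 1.31 at the transition state, C4-N7 with a bond order of 1.32 and C2-C5 with a bond order of 1.65. The forming bonds carry C1-C2 with a bond order of 0.26 and C4-C5 with a bond order of 0.29. C1-C2 has covered 23% of the way to its product bond order, and C4-C5 has covered 25% of the way to its product bond order. At the transition state, C4-C5 and C1-C2 are about equally far along. The calculation assigns a synchronicity of 0.96 at the transition state. The two forming bonds have made 24% of their change in bond order on average at the transition state. The blind forecast that the transition state would be early holds: the saddle point is early.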